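`CCC(=O)[C@@H:7]([CH:8]=[CH2:9])[O:6][C:1](N(C)C)=[CH2:3]`

Notes to self, starting from the drawing. C7 carries the ether oxygen O6, a vinyl group made of C8 and C9, and a ketone group with an ethyl group on its far side. O6 links on to C1, and C1 holds a dimethylamino group and a methylene end, C3.

The step as drawn: `CCC(=O)[C@@H:7]([CH:8]=[CH2:9])[O:6][C:1](N(C)C)=[CH2:3]>>CCC(=O)/[CH:7]=[CH:8]/[CH2:9][CH2:3][C:1](N(C)C)=[O:6]`

As drawn, from left to right, this step is a Claisen-type [3,3]-sigmatropic rearrangement of an allyl vinyl or allyl aryl ether, sulfide or amine.

Reading across the arrow: C3-C9 forms and O6-C7 breaks. C1-O6 rises to a double bond, and so does C7-C8. C3-C1 drops to a single bond, and so does C8-C9. The ketone group stays on C7, and C1 ends up in a dimethylamide group.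

The geometries come from one level, B3LYP-D3(BJ)/def2-SVP: the saddle point and the minima on both sides were optimised there, and every other level is a single point on those structures. At the saddle point the reacting atoms form a ring of six atoms, in a boat form.

Open questions: how high is the barrier on these structures, and how far does the number differ from level to level? What does the dispersion term do to the barrier? What happens to the reaction energy across the same levels?

Unless the sentence names something else, read every energy as electronic energy at B3LYP-D3(BJ)/def2-SVP in the gas phase and every barrier as measured from the reactant at its lowest located minimum.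

The home value for the climb is an 18.4 kcal/mol barrier at B3LYP-D3(BJ)/def2-SVP in the gas phase, in electronic energy, above the reactant at its lowest located minimum. Taking the dispersion term off the same structures gives a 21.0 kcal/mol barrier at B3LYP/def2-SVP//B3LYP-D3(BJ)/def2-SVP in the gas phase, in electronic energy, above the reactant at its lowest located minimum. With the dispersion term back on and a change of basis set, the calculation gives a 17.3 kcal/mol barrier at B3LYP-D3(BJ)/6-31G(d)//B3LYP-D3(BJ)/def2-SVP in the gas phase, in electronic energy, above the reactant at its lowest located minimum. The last single point on these structures shows a 28.0 kcal/mol barrier at M06-2X/def2-TZVP//B3LYP-D3(BJ)/def2-SVP in the gas phase, in electronic energy, above the reactant at its lowest located minimum.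

Now the reaction energies, in the same order. The home value is a -36.8 kcal/mol reaction energy at B3LYP-D3(BJ)/def2-SVP in the gas phase, in electronic energy, between the reactant and the product, each at its lowest located minimum. Taking the dispersion term off gives a -36.8 kcal/mol reaction energy at B3LYP/def2-SVP//B3LYP-D3(BJ)/def2-SVP in the gas phase, in electronic energy, between the reactant and the product, each at its lowest located minimum. The change of basis set gives a -38.4 kcal/mol reaction energy at B3LYP-D3(BJ)/6-31G(d)//B3LYP-D3(BJ)/def2-SVP in the gas phase, in electronic energy, between the reactant and the product, each at its lowest located minimum. The last single point shows a -32.4 kcal/mol reaction energy at M06-2X/def2-TZVP//B3LYP-D3(BJ)/def2-SVP in the gas phase, in electronic energy, between the reactant and the product, each at its lowest located minimum.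

Back to the barrier, now as shifts against the geometry's own level. The dispersion term comes up again here: at B3LYP-D3(BJ)/def2-SVP, in electronic energy, the D3(BJ) dispersion term lowers the barrier, counted from the reactant at its lowest located minimum, by 2.6 kcal/mol. For the change of basis set, from B3LYP-D3(BJ)/def2-SVP to B3LYP-D3(BJ)/6-31G(d)//B3LYP-D3(BJ)/def2-SVP the barrier, counted from the reactant at its lowest located minimum, falls by 1.1 kcal/mol; both barriers are in electronic energy in the gas phase. For the last single point, from B3LYP-D3(BJ)/def2-SVP to M06-2X/def2-TZVP//B3LYP-D3(BJ)/def2-SVP the barrier, counted from the reactant at its lowest located minimum, rises by 9.6 kcal/mol; both barriers are in electronic energy in the gas phase.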